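`COc1ccc([C:7]#[N+:5][CH2-:3])cc1.C[C:1]#[CH:4]>>COc1ccc([C:7]2=[N:5][CH2:3][C:1](C)=[CH:4]2)cc1`

`COc1ccc([C:7]#[N+:5][CH2-:3])cc1.CS[C:1]#[CH:4]>>COc1ccc([C:7]2=[N:5][CH2:3][C:1](SC)=[CH:4]2)cc1`

Each of the two reactions drawn here, read from left to right, is a 1,3-dipolar cycloaddition of a nitrile ylide to an alkyne.

In the methyl member and the methylthio member alike, the nitrile ylide is the same molecule: a chain of C7, N5 and C3, with a formal positive charge on N5 and a formal negative charge on C3. C3 is a methylene end carrying two hydrogens, and C7 carries a benzene ring with a methoxy group para to it. The partner in each case is a terminal alkyne whose triple bond joins C1 and C4, and C4 carries a hydrogen. Two bonds form in each reaction: C7-C4 joins the aryl-bearing carbon of the ylide to the terminal alkyne carbon, and C3-C1 joins the methylene end to the inner alkyne carbon. No bond is drawn as breaking, and C4-C1 and C7-N5 each drop to a double bond. The one group that is changed stands on C1: a methyl group in the methyl member, and a methylthio group, attached through sulfur, in the methylthio member. That group sits directly on a reacting atom, C1 being one end of the new bond C3-C1. Each product contains a five-membered ring of four carbons and one nitrogen, with one carbon-nitrogen double bond and one carbon-carbon double bond. In that ring, C7 holds the benzene ring, C3 is a methylene group, C1 holds the varied group and C4 holds the hydrogen.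

The geometries come from B3LYP-D3(BJ)/def2-SVP for both levels; all barriers here are electronic energies in the gas phase; both members' barriers are counted from the separated molecules; at 1.0 kcal/mol or less a gap counts as too close to call.

The methyl member's barrier stands at 10.9 kcal/mol and the methylthio member's at 5.5 kcal/mol at M06-2X/def2-TZVP: the methylthio member has the lower barrier, by 5.4 kcal/mol.

At ωB97M-V/def2-TZVP the barrier is 10.6 kcal/mol for the methyl member and 5.2 kcal/mol for the methylthio member: the methylthio member has the lower barrier, by 5.4 kcal/mol.

Set against M06-2X/def2-TZVP, ωB97M-V/def2-TZVP moves the methyl member's barrier by -0.3 kcal/mol and the methylthio member's by -0.3 kcal/mol: taken as the methylthio member's barrier less the methyl member's, the gap is -5.4 kcal/mol before the change and after, the same to the tenth.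

With 173 pairs of 185 reactions of this class counted, barriers move by 0.4 kcal/mol in the median, gaps by 0.2 kcal/mol, each taken without its sign; in eight of ten pairs the gap moves by 0.3 kcal/mol at most; among the 101 pairs with a called gap at M06-2X/def2-TZVP the order is the same at ωB97M-V/def2-TZVP for 97, the other way round for none and too close to call for 4; this pair is among those counted.

With a further pair of the class in view, the gap at ωB97M-V/def2-TZVP is estimated as the gap at M06-2X/def2-TZVP, plus or minus 0.3 kcal/mol in eight cases of ten; the barriers themselves move at least twice as far: 0.4 kcal/mol in the median against 0.2 kcal/mol; how true either level is lies outside these numbers.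

The gap of this pair moves by 0.0 kcal/mol, which lies within the 0.3 kcal/mol that covers eight cases of ten; the pair's order holds: the methylthio member has the lower barrier at M06-2X/def2-TZVP and at ωB97M-V/def2-TZVP.

How often such an estimate holds was counted on some computed cases of the class; for further cases it may hold less often.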